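Notes to self: one saddle point, several barriers, and keeping straight which is which.

The step as drawn: `N#Cc1cccc([C:1]#[N+:7][O-:2])c1.CS[C:5]#[C:3]C>>CS[c:5]1[o:2][n:7][c:1](-c2cccc(C#N)c2)[c:3]1C`. Start with the left side. C1 is bonded to N7, and N7 is bonded to O2; N7 carries the formal positive charge and O2 the formal negative one. C1 also bears a benzene ring, and that ring has a cyano group meta to C1. In the other molecule, C3 and C5 are joined by a triple bond. C5 bears a methylthio group and C3 bears a methyl group. Two bonds form, C1-C3 and O2-C5. The product has a ring of five atoms, C1, N7, O2, C5 and C3, with the benzene ring on C1, the methyl group on C3 and the methylthio group on C5.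

As drawn, from left to right, this step is a 1,3-dipolar cycloaddition of a nitrile oxide to an alkyne.

How high is the saddle point on the way there? And how far does that height move with the kind of energy quoted? For the numbers, here the level is ωB97M-V/def2-TZVP//B3LYP-D3(BJ)/def2-SVP in the gas phase, energies are told in electronic energy and a barrier is measured from the separated molecules, save where something else is named. The starting figure is a barrier that comes to 18.6 kcal/mol in electronic energy above the separated molecules at ωB97M-V/def2-TZVP//B3LYP-D3(BJ)/def2-SVP in the gas phase.

From here on the saddle point stays the same, and only the way of counting its energy changes. What does zero-point energy do? The calculation arrives at a barrier that comes to 19.1 kcal/mol in electronic energy with zero-point energy above the separated molecules at ωB97M-V/def2-TZVP//B3LYP-D3(BJ)/def2-SVP in the gas phase.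

And enthalpy? The barrier, counted from the separated molecules, moves by 0.1 kcal/mol when enthalpy takes the place of electronic energy at B3LYP-D3(BJ)/def2-SVP in the gas phase: the two values count as about the same.

Now free energy. This kind of energy gives a barrier that comes to 32.8 kcal/mol in free energy (harmonic, 1 atm) above the separated molecules at ωB97M-V/def2-TZVP//B3LYP-D3(BJ)/def2-SVP in the gas phase. Seen as a shift, the barrier, counted from the separated molecules, rises by 14.2 kcal/mol when free energy (harmonic, 1 atm) takes the place of electronic energy at B3LYP-D3(BJ)/def2-SVP in the gas phase.

What happens when the low modes are treated differently? That treatment yields a barrier that comes to 33.2 kcal/mol in free energy (low modes after Grimme, 1 atm) above the separated molecules at ωB97M-V/def2-TZVP//B3LYP-D3(BJ)/def2-SVP in the gas phase.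

One more choice remains. For dissolved molecules, the standard state is the agreed reference concentration at which each species is counted when its free energy is quoted. Switching the reference gives a barrier that comes to 30.9 kcal/mol in free energy (harmonic, 1 M) above the separated molecules at ωB97M-V/def2-TZVP//B3LYP-D3(BJ)/def2-SVP in the gas phase. With both the low-mode treatment and this reference in place, the figure is a barrier that comes to 31.3 kcal/mol in free energy (low modes after Grimme, 1 M) above the separated molecules at ωB97M-V/def2-TZVP//B3LYP-D3(BJ)/def2-SVP in the gas phase.

Last, where the step leads. The geometry level has a reaction energy of -69.4 kcal/mol in electronic energy between the minima at the two ends of the path at B3LYP-D3(BJ)/def2-SVP in the gas phase. The path ends with a reaction energy of -76.1 kcal/mol in electronic energy between the minima at the two ends of the path at ωB97M-V/def2-TZVP//B3LYP-D3(BJ)/def2-SVP in the gas phase.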